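In `C[C:2](=[S:3])[O:7][c:1]1ccc(-c2ccccc2F)cc1` the carbon C2 carries a methyl group, a double bond to S3 and a single bond to O7, and O7 links C2 to C1, a carbon of a benzene ring. Opposite C1 in that ring stands a second benzene ring, with a fluorine atom on the carbon next to the ring junction. The reaction as drawn is `C[C:2](=[S:3])[O:7][c:1]1ccc(-c2ccccc2F)cc1>>C[C:2]([S:3][c:1]1ccc(-c2ccccc2F)cc1)=[O:7]`. As drawn, from left to right, this step is a 1,3 shift of an aryl group from oxygen to sulfur in O-aryl thiono compounds. In the product, C1 is bound to S3, while C2 still carries its methyl group and now bears O7 as a double-bonded oxygen. C1-S3 forms and C1-O7 breaks in the same step; O7-C2 rises to a double bond and C2-S3 drops to a single bond.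

The saddle point and the minima on both sides were optimised at B3LYP-D3(BJ)/def2-SVP, and each further level is a single point on those structures. How high is the saddle point at each level, what is the reaction energy, and how far apart do the levels place these numbers? The level is B3LYP-D3(BJ)/def2-SVP in the gas phase, the energies are given in electronic energy and a barrier is counted from the reactant at its lowest located minimum, unless something else is named. For the optimised structures themselves, the calculation gives a 41.6 kcal/mol barrier at B3LYP-D3(BJ)/def2-SVP in the gas phase, in electronic energy, above the reactant at its lowest located minimum. The minima on the two sides are separated by a -11.1 kcal/mol reaction energy at B3LYP-D3(BJ)/def2-SVP in the gas phase, in electronic energy, between the reactant and the product, each at its lowest located minimum.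

What does a single point on the same saddle point give? The next entry is a 45.8 kcal/mol barrier at M06-2X/6-311+G(d,p)//B3LYP-D3(BJ)/def2-SVP in the gas phase, in electronic energy, above the reactant at its lowest located minimum. Going from B3LYP-D3(BJ)/def2-SVP to M06-2X/6-311+G(d,p)//B3LYP-D3(BJ)/def2-SVP, in electronic energy in the gas phase, raises the barrier, counted from the reactant at its lowest located minimum, by 4.2 kcal/mol. The two minima at that level are separated by a -10.8 kcal/mol reaction energy at M06-2X/6-311+G(d,p)//B3LYP-D3(BJ)/def2-SVP in the gas phase, in electronic energy, between the reactant and the product, each at its lowest located minimum.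

And the remaining level? The same structures yield a 43.8 kcal/mol barrier at ωB97M-V/def2-TZVP//B3LYP-D3(BJ)/def2-SVP in the gas phase, in electronic energy, above the reactant at its lowest located minimum. Going from B3LYP-D3(BJ)/def2-SVP to ωB97M-V/def2-TZVP//B3LYP-D3(BJ)/def2-SVP, in electronic energy in the gas phase, raises the barrier, counted from the reactant at its lowest located minimum, by 2.2 kcal/mol. For the overall step, the computed value is a -12.0 kcal/mol reaction energy at ωB97M-V/def2-TZVP//B3LYP-D3(BJ)/def2-SVP in the gas phase, in electronic energy, between the reactant and the product, each at its lowest located minimum.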